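How high is the barrier for this step on cobalt, in a catalyst carrying a large uracil substrate? Let us start from the drawing, and read it before we look at any figure.

`[CoH:1]<-1(<-[P:2](c2ccccc2)(C)C)(<-[C-]#[O+])(<-[CH2:3]=[CH:4]1COCn1c(Cc2ccccc2)c(C(C)C)c(=O)[nH]c1=O)<-[C-]#[O+]>>[Co:1](<-[P:2](C)(c1ccccc1)C)(<-[C-]#[O+])(<-[C-]#[O+])[CH2:3][CH2:4]COCn1c([nH]c(=O)c(C(C)C)c1Cc1ccccc1)=O`

On the left of the drawing, Co1 carries the hydrogen H1 and holds the alkene C3-C4 side-on. C3 is a terminal methylene carbon, and C4 bears a side chain with an ether oxygen in it. That chain ends on a ring nitrogen of a uracil, and the uracil ring also carries a benzyl group, an isopropyl group and a ring nitrogen with its own hydrogen. In the starting complex Co1 bears dimethylphenylphosphine and two carbon monoxide ligands. On the right of the drawing, C3 is bonded to Co1 as an alkyl carbon, and C4 carries the former H1 beside the side chain.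

What happens here is a hydride shift from cobalt to the inner carbon of a bound alkene. C4-H1 forms, and Co1-H1 and Co1-C4 pass into an agostic contact. This is a single step of the cycle, from a complex taken as already formed.

The drawing leaves some things open, and these are the ones I wanted answered. How does the alkene lie against H1 along the way? Where does P2 stand around the metal? Does H1 come fully away from Co1?

The structures and energies were taken from a neural network potential, OrbMol v2; OrbMol v2 aims to copy ωB97M-V/def2-TZVPD, and a small network taught at that level on similar steps corrected geometries and energies alike. All three points were computed with paired spins, as a singlet.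

Now the shape, taken in the order of those questions. At the start the alkene lies across the line from Co1 to H1, and at the saddle point it is still partly turned. On Co1, P2 starts opposite H1, and at the end it stands beside H1. Though it is not drawn, at the end H1 and C4 are still held by Co1, an agostic contact.

Next come the atoms that move, starting with the hydrogen and its new partner. At the transition state C4-H1 is 1.63 Å, after the step 1.18 Å. Co1-H1 measures 1.49 Å in the transition structure, against 1.46 Å before the step and 1.71 Å after the step. Co1-C4 runs from 2.06 Å through 2.10 Å at the saddle to 2.19 Å. Then the carbon framework of the old alkene. C4-C3 moves from 1.40 Å through 1.41 Å at the saddle to 1.50 Å. Co1-C3 moves from 2.06 Å at the saddle to 1.96 Å after the step. Last, the angles of the moving hydrogen. At the saddle point the angle Co1-H1-C4 comes to 85°, and the angle C3-Co1-H1 measures 86° at the transition state.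

That leaves the answer to my opening question.

Gas-phase electronic energy is meant, counted from the first minimum. The step carries a 10.5 kcal/mol barrier. One initial conformer lies behind the barrier. The end lies 1.1 kcal/mol above the start, which leaves 9.4 kcal/mol for the reverse step. Zero-point energy is left out of the electronic energies, while a hydrogen moves in this step. Forms with the ligands rearranged were not computed. No other reactive group of the molecule was examined. The calculation did not choose which carbon ends on cobalt; the drawing set it.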